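Groups on the reacting atoms, straight from the drawing: `O=c1o[cH:6][cH:9][cH:3][c:8]1C(F)(F)F.c1csc([C:2]#[CH:7])c1>>O=C1O[C@H:6]2[CH:9]=[CH:3][C@:8]1(C(F)(F)F)[C:2](c1cccs1)=[CH:7]2`. The first partner, `O=c1o[cH:6][cH:9][cH:3][c:8]1C(F)(F)F`, is a six-membered ring holding one oxygen. Its trifluoromethyl group stands on C8, right beside the ring carbonyl carbon, while C6 at the other end of the reacting stretch carries a hydrogen and is bonded to the ring oxygen. The second partner, `[CH:7]#[C:2]c1cccs1`, has a 2-thienyl group on C2 and a hydrogen on C7; in the other member it is `[CH:2]#[CH:7]`, with a hydrogen on C2. Two bonds form, C8-C2 and C6-C7, and they join the two ends of the alkyne across the ring. The one change sits directly on C2, an atom that gains a bond, and C2 ends up bonded to the carbon that bears the trifluoromethyl group.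

The forecaster reasoned that the ring ester and the trifluoromethyl group would make this diene strongly electron-poor. It reasoned that such a diene should react best with a partner able to donate electron density into the forming bonds. The forecaster expected the hydrogen member to be a poor partner of that sort. The forecaster thought the thiophene ring would conjugate with the triple bond and raise the filled orbitals of the alkyne. The forecaster judged that the trifluoromethyl group on C8 would work against the thienyl group on C2, and that the electronic benefit should still outweigh this. It concluded that the 2-thienyl member would have the lower barrier and guessed a figure for the gap.

The level is ωB97M-V/def2-TZVP//B3LYP-D3(BJ)/def2-SVP in the gas phase and the energies are given in electronic energy, unless something else is named; a barrier is counted from the separated molecules. The blind forecast that the 2-thienyl member would have the lower barrier does not hold: the barrier in electronic energy above the separated molecules at ωB97M-V/def2-TZVP//B3LYP-D3(BJ)/def2-SVP in the gas phase for the 2-thienyl member, 24.0 kcal/mol, is higher than that for the hydrogen member, 22.2 kcal/mol. As for the size of the gap, the blind forecast of 2.5 kcal/mol for the gap by which the 2-thienyl member would lie below the other, both barriers taken in electronic energy above the separated molecules at ωB97M-V/def2-TZVP//B3LYP-D3(BJ)/def2-SVP in the gas phase, came out 4.3 kcal/mol too large. With the thienyl group on C2, the barrier in electronic energy above the separated molecules at ωB97M-V/def2-TZVP//B3LYP-D3(BJ)/def2-SVP in the gas phase of the 2-thienyl member lies 1.8 kcal/mol above that of the hydrogen member.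

That brings up the transition states. The changed group sits on C2, and the bond to ask about is C8-C2. C8-C2 at the transition state of the hydrogen member, 2.30 Å, is shorter than that bond at the transition state of the 2-thienyl member, 3.10 Å. Over at C6, C6-C7 at the transition state of the 2-thienyl member, 1.88 Å, is shorter than that bond at the transition state of the hydrogen member, 2.14 Å. Within the hydrogen member, C8-C2 at the transition state of the hydrogen member, 2.30 Å, is longer than C6-C7, 2.14 Å. Within the 2-thienyl member, C8-C2 at the transition state of the 2-thienyl member, 3.10 Å, is longer than C6-C7, 1.88 Å.

How far have the bonds come? Bond orders are Wiberg bond orders in the IAO basis, at B3LYP-D3(BJ)/def2-SVP. At the transition state of the 2-thienyl member, C6-C7 is further along than C8-C2. Averaged over both bonds, the mean share of their change in bond order that the two forming bonds have made at the transition state of the hydrogen member, 34%, and that at the transition state of the 2-thienyl member, 32%, are about the same. On evenness, the synchronicity at the transition state of the hydrogen member, 0.90, is larger than that at the transition state of the 2-thienyl member, 0.33. For the position along the path, the transition state is early in both members. At the product end of the step, the reaction energy in electronic energy between the separate, relaxed molecules of the two sides at ωB97M-V/def2-TZVP//B3LYP-D3(BJ)/def2-SVP in the gas phase for the hydrogen member, -40.6 kcal/mol, is lower than that for the 2-thienyl member, -36.4 kcal/mol. Turning to the energies from the geometry optimisation, the barrier in electronic energy above the separated molecules at B3LYP-D3(BJ)/def2-SVP in the gas phase for the 2-thienyl member, 14.1 kcal/mol, is lower than that for the hydrogen member, 17.9 kcal/mol.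

Does the C8-C2 distance go along with the barrier in this pair?

In this pair the lower barrier in electronic energy above the separated molecules at ωB97M-V/def2-TZVP//B3LYP-D3(BJ)/def2-SVP in the gas phase goes with the shorter C8-C2 distance at the transition state.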